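`C[C@@:9]1(c2ccc(Cl)cc2)[CH:2]=[CH:5][CH2:1][S:7]1(=O)=O>>C/[C:9](c1ccc(Cl)cc1)=[CH:2]\[CH:5]=[CH2:1].O=[S:7]=O`

`CC(C)C[C@@:9]1(C)[CH:2]=[CH:5][CH2:1][S:7]1(=O)=O>>CC(C)C/[C:9](C)=[CH:2]/[CH:5]=[CH2:1].O=[S:7]=O`

Read from left to right, both reactions drawn here are of one class: each is a cheletropic loss of sulfur dioxide from a 3-sulfolene to a diene.

One group separates the two structures: the 4-chlorophenyl member has a 4-chlorophenyl group on C9 where the isobutyl member has an isobutyl group. Everything else in the two reactants is drawn alike, except that the spatial arrangement at C9 is mirrored, which does not affect the barriers. Each reactant is a five-membered ring of four carbon atoms and one sulfur atom, with two oxygen atoms on the sulfur. In the ring, S7 is bonded to C9 and to C1, and a double bond joins C2 and C5. C9 carries a methyl group beside the group that varies, and C1 is a methylene carbon. In both members the bonds that break are C9-S7 and C1-S7, and as drawn no bond forms between atoms that were apart. Within the carbon chain that remains, C2-C5 drops to a single bond, C9-C2 rises to a double bond and C5-C1 rises to a double bond. The changed group sits directly on a reacting atom: C9 is one end of a bond that breaks and one end of a bond that rises to a double bond. Each member gives two products. One is sulfur dioxide, which holds S7 and its two oxygen atoms. The other is an open-chain diene of four carbon atoms in the order C9, C2, C5, C1, with a methylene end at C1 and with the methyl group and the group that varies on C9. Across the double bond at C9, the methyl group and C5 stand on the same side in both dienes.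

No lower barrier is named where the two lie within 1.0 kcal/mol; the barriers are given in electronic energy, in the gas phase; the energies at both levels rest on the geometries optimised at B3LYP-D3(BJ)/def2-SVP; either member's barrier starts from the reactant at its lowest located minimum.

At M06-2X/def2-TZVP, the 4-chlorophenyl member has a barrier of 29.5 kcal/mol and the isobutyl member one of 34.0 kcal/mol: the two lie 4.5 kcal/mol apart, and the 4-chlorophenyl member has the lower barrier.

At ωB97M-V/def2-TZVP the calculation gives 32.3 kcal/mol for the 4-chlorophenyl member and 36.0 kcal/mol for the isobutyl member; between the two lies a gap of 3.7 kcal/mol, the 4-chlorophenyl member being the lower.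

The 4-chlorophenyl member's barrier moves by +2.8 kcal/mol from M06-2X/def2-TZVP to ωB97M-V/def2-TZVP, the isobutyl member's by +2.0 kcal/mol: the gap (the isobutyl member's barrier less the 4-chlorophenyl member's) goes from +4.5 kcal/mol to +3.7 kcal/mol and so moves by 0.8 kcal/mol.

Among 397 counted pairs that 293 reactions of the class form, by size, the median move is 2.1 kcal/mol for a barrier and 0.2 kcal/mol for a gap, and eight gaps of ten move by 0.4 kcal/mol or less; of the 240 pairs whose gap is called at M06-2X/def2-TZVP, the order at ωB97M-V/def2-TZVP is the same in 227, the reverse in none and too close to call in 13; this pair is one of those counted.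

With a further pair of the class in view, the estimate of the gap at ωB97M-V/def2-TZVP is the gap at M06-2X/def2-TZVP, to within 0.4 kcal/mol in eight cases of ten; against a gap's 0.2 kcal/mol, a barrier's own median move is 2.1 kcal/mol: twice as much or more; none of these numbers says how accurate either level is.

This pair's gap moves by 0.8 kcal/mol, beyond the allowance of 0.4 kcal/mol; and the order stands: the lower barrier is the 4-chlorophenyl member's at M06-2X/def2-TZVP and at ωB97M-V/def2-TZVP.

How often such an estimate holds was counted on some computed cases of the class; for further cases it may hold less often.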